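Start with what the forecaster could see: the two drawn structures, the two bonds that change, the method and the medium, and the questions asked. What could it not see? Any number from the calculation.

Look at the drawings yourself. The reactant is `[H]/N=[CH:8]/C(N)=[N:7]/O` and the product is `N=[C:8]=C(N)[NH:7]O`. H8 begins on C8, an imine carbon. C8 is joined to a central carbon that carries an amino group, and that central carbon is doubly bonded to N7, which carries a hydroxyl group. In the product the former H8 stands on N7. So C8-H8 breaks and N7-H8 forms, and nothing else changes its partners. Which atoms lie between the old home of the hydrogen and the new one? Only the central carbon.

How did the reasoning run from there? The forecaster reasoned that the hydrogen would have to cross a tight cyclic arrangement made of C8, the central carbon, N7 and H8 itself. It reasoned that in such an arrangement the hydrogen could not sit on the line between the atom it leaves and the atom it joins, so that both partial bonds would be bent and stretched. A costly passage for a neutral molecule was what the forecaster expected. The two substituents were thought to change that only slightly: the amino lone pair might support the growing cumulated system, while the oxygen on N7 was expected to make that nitrogen a poorer taker of the hydrogen. The forecaster judged that the product should lie above the reactant, and it inferred that the saddle point would be shifted toward the product side. On that side of the path it expected the bond to carbon to be clearly stretched and the bond to nitrogen to be still closing.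

Now to the calculation, geometry first. Where does the hydrogen begin? The optimised reactant has C8-H8 at 1.10 Å at the reactant end of the path. At the saddle point you find C8-H8 at 1.67 Å at the transition state. The forecast of 1.45 Å for C8-H8 was 0.22 Å too short. And the other bond? The same structure shows N7-H8 at 1.21 Å. On this length, the forecast of 1.30 Å for N7-H8 was 0.09 Å too long, which counts as a hit. For reference, the path finishes with N7-H8 at 1.02 Å at the product end of the path.

How high is the pass? A convention before the figure: barriers are counted from the minimum at the reactant end of the path; unless something else is named they are given in electronic energy, in the gas phase, at ωB97M-V/def2-TZVP//B3LYP-D3(BJ)/def2-SVP. The climb comes out as a 67.8 kcal/mol barrier in electronic energy above the minimum at the reactant end of the path at ωB97M-V/def2-TZVP//B3LYP-D3(BJ)/def2-SVP in the gas phase. The blind forecast of 68.0 kcal/mol for the barrier in electronic energy above the minimum at the reactant end of the path at ωB97M-V/def2-TZVP//B3LYP-D3(BJ)/def2-SVP in the gas phase was 0.2 kcal/mol too high, which counts as a hit.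

How far have the two bonds come at the top? One more convention: bond orders are Wiberg bond orders in the IAO basis and charges are IAO charges, at B3LYP-D3(BJ)/def2-SVP. In these terms C8-H8 has made 67% of its change in bond order at the transition state, and N7-H8 has made 63% of its change in bond order. As for where the saddle point lies on the path, the blind forecast that the transition state would be late holds: this is a late transition state.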